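In `C[C@@H:7](C(=O)C(F)(F)F)[c:2]1[n:4][o:1][c:5](=O)[o:3]1>>C[C@@H:7](C(=O)C(F)(F)F)[N:4]=[C:2]=[O:3].O=[C:5]=[O:1]`, which bonds have to change, and how far along its path does the saddle point of this step lie?

Let us take the bonds by their labels. C7-N4 is the one bond that forms, and C7-C2, N4-O1 and C5-O3 are the three that break. As drawn, from left to right, this step is a loss of carbon dioxide from a dioxazolone to an isocyanate (the Lossen type).

Now let us go through the structures slowly, atom by atom. The reactant carries a five-membered ring made of two carbons, one nitrogen and two oxygens. Walking round it by the labels gives C2, N4, O1, C5, O3 and back to C2. C5 carries a carbonyl oxygen outside the ring, and C2 carries the side chain through C7.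

That side chain is where the substituents stand. C7 bears a hydrogen, a methyl group and a ketone carbonyl group, and the carbon of that carbonyl bears a trifluoromethyl group. With C2 as its fourth neighbour, C7 is a stereocentre, and its configuration is specified on both sides of the arrow. The drawn product still has the hydrogen, the methyl group and the ketone on C7, so these groups stay in place while the neighbour that changes is the fourth one.

Follow C7 across the arrow. C7-C2 breaks and C7-N4 forms, so C7 moves from the carbon of the ring to its nitrogen. N4-O1 and C5-O3 are both ring bonds, and with both of them broken the ring comes apart into two fragments.

One fragment holds C2, N4 and O3. Attached to C7, it makes the isocyanate, a chain that runs C7, N4, C2, O3, and C2-O3 rises to a double bond. The other fragment holds O1, C5 and the carbonyl oxygen that stood outside the ring. That is carbon dioxide, and O1-C5 rises to a double bond. One molecule goes in and two come out.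

So four bonds form or break in the same step, and the two ends of the path are now clear. How far have C7-N4, C7-C2, N4-O1 and C5-O3 come at the saddle point, and where does that place this step among its like?

At B3LYP-D3(BJ)/def2-SVP in the gas phase: electronic energies, counted from the minimum at the reactant end of the path; a bond's progress is the share made of its change in Wiberg bond order between the path's two ends. 36.9 kcal/mol is the barrier, -44.6 kcal/mol the reaction energy. At the saddle point C7-N4 measures 2.22 Å (bond order 0.12), C7-C2 measures 1.58 Å (bond order 0.80), N4-O1 measures 1.89 Å (bond order 0.38) and C5-O3 measures 2.25 Å (bond order 0.14). There the four forming and breaking bonds have come 45% of their way on the mean; in its class, 65 steps computed alike, the median is 45% and eight of ten lie between 44% and 46%: this step lies at that median. Halved at the median of their reaction energies, -46.0 kcal/mol, these steps show a median of 45% at the saddle points of the more downhill half and of 46% in the other half: in this class the two halves do not part clearly; this step is of the less downhill half. Over 87 classes computed alike the classes' saddle points lie at a median of 27% in the most downhill third of the classes, by their median reaction energies (-107.9 kcal/mol to -31.5 kcal/mol), of 39% in the middle third and of 51% in the third at the uphill end (-9.5 kcal/mol to +39.7 kcal/mol); this step's class, at -46.0 kcal/mol, stands in the first third; for related steps textbooks know this direction, the more downhill the earlier the saddle point, as the Hammond postulate.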